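The reactant `C[CH:7]1[O:6]N[C:4](=O)[CH:1]1N` is a five-membered ring. C7 carries a methyl group and is bonded to the ring oxygen O6. C1 carries an amino group and sits between C7 and the carbonyl carbon C4. O6 and C4 are both joined to the ring nitrogen, which keeps them one atom apart.

What has to happen can be read off the products `C/[CH:7]=[CH:1]/N` and `O=[C:4]1N[O:6]1`. C1-C4 breaks and C7-O6 breaks, which cuts the ring in two places. C4-O6 forms and closes a three-membered ring of carbon, nitrogen and oxygen. C7-C1 rises to a double bond in the other fragment. The four reacting atoms C1, C4, O6 and C7 make up a ring of four in the transition state.

Which bond would go first? The forecaster reasoned that the amino group on C1 would feed the new double bond toward C7. It reasoned that the methyl group would let C7 bear partial positive charge as its bond to oxygen stretches. The forecaster therefore expected C7-O6 to loosen ahead of C1-C4, with the carbon-carbon bond expected to give way only once O6 had a grip on C4. From that sequence it expected a late transition state, where the small ring would be largely made. It also expected the path to pass through a stretched region like an intermediate, so that two stages would be recognizable. On the height, the forecaster argued that the small-ring product would be costly and that the barrier should exceed that cost.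

Two conventions are needed to follow the path: barriers are counted from the minimum at the reactant end of the path; unless something else is named they are given in electronic energy, in the gas phase, at B3LYP-D3(BJ)/def2-SVP, and the bond orders are of Wiberg's kind, in the IAO basis.

Where do the atoms stand near the start of the stretch? The things to look at are the two ring bonds that must go and the distance from O6 to the carbonyl carbon: at 26% of the stretch of the path in which the bonds change the electronic energy at B3LYP-D3(BJ)/def2-SVP in the gas phase is 59.3 kcal/mol above the minimum at the reactant end of the path, with C4-O6 at 1.85 Å (bond order 0.23), C1-C4 at 1.59 Å (0.84), C7-O6 at 1.96 Å (0.64).

Where does the top lie? The calculation finds that the transition state comes at 56% of the stretch of the path in which the bonds change. On its position: the blind forecast that the transition state would be late does not hold: judged by how far the bond changes have come, the transition state is central.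

How high is it? The calculation gives a barrier of 80.3 kcal/mol in electronic energy above the minimum at the reactant end of the path at B3LYP-D3(BJ)/def2-SVP in the gas phase. Single-point energies on the same geometries give a barrier of 82.4 kcal/mol in electronic energy above the minimum at the reactant end of the path at ωB97M-V/def2-TZVP//B3LYP-D3(BJ)/def2-SVP in the gas phase. On the height, the blind forecast of 58.0 kcal/mol for the barrier in electronic energy above the minimum at the reactant end of the path at B3LYP-D3(BJ)/def2-SVP in the gas phase came out 22.3 kcal/mol too low.

What remains of the old ring beyond the top? The same three bonds are the ones to look at again, now on the product side: at 74% of the stretch of the path in which the bonds change the electronic energy at B3LYP-D3(BJ)/def2-SVP in the gas phase is 72.8 kcal/mol above the minimum at the reactant end of the path, with C4-O6 at 1.44 Å (bond order 0.80), C1-C4 at 2.03 Å (0.27), C7-O6 at 2.36 Å (0.03).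

Do the two breaking bonds go one after the other? For the carbon-oxygen bond the calculation finds that C7-O6 is half changed at 40% of the stretch of the path in which the bonds change. For the carbon-carbon bond, C1-C4 is half changed at 61% of that stretch. On the sequence: the blind forecast that C7-O6 would change before C1-C4 along the path holds: along the path C1-C4 lags behind C7-O6.

Does that sequence divide the path into parts? On the shape of the path: the forecast that the path would run in two stages does not hold: the path has a single stage.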